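In the reactant `[H]/[N:6]=[C:3]([O:8]C)/[C:9](O)=[C:5](\C)N` the carbon C3 carries three things: the imine nitrogen N6 with its hydrogen, the methoxy oxygen O8, and the neighbouring carbon C9. C9 bears a hydroxyl group and is drawn with a double bond to C5, which in turn holds a methyl group and an amino group. The atoms C3, C9 and C5 form a chain of three carbons, and O8 sits at one end of it. In the product `C[O:8][C:5](C)(N)[C:9](O)=[C:3]=[NH:6]` the methoxy group stands at the other end of that chain. Two bonds are therefore exchanged as drawn: C3-O8 breaks and C5-O8 forms. Inside the chain, C9-C5 drops to a single bond and C3-C9 rises to a double bond, so that C3 ends with two cumulated double bonds and C5 becomes a saturated carbon with four substituents. The reacting atoms O8, C3, C9 and C5 close a ring of four atoms at the transition state.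

From the structures alone, the forecaster reasoned that a tight, synchronous shift of the methoxy group across the chain would be electronically disfavoured. It pictured the oxygen leaving C3 with electron density, and it thought that the positive charge would pass through C9 to C5 and be stabilised there by the amino group. The cleavage at C3 was thus expected to run ahead of the closure at C5. The forecaster judged the product to be the less stabilised arrangement, so it expected a climb in energy and a late transition state. With no solvent to support separated charges, the barrier should be high in the forecaster's view. The two events were expected to be staggered but to pass in one stage, through one transition state.

To follow the oxygen along the path, two conventions are needed: bond orders are Wiberg bond orders in the IAO basis, and what follows is electronic energy at B3LYP-D3(BJ)/def2-SVP in the gas phase wherever nothing else is named, with each barrier counted from the minimum at the reactant end of the path. The place to look at the start is O8 and its distances to the two ends of the chain: at 1% of the stretch of the path in which the bonds change the electronic energy at B3LYP-D3(BJ)/def2-SVP in the gas phase is 37.0 kcal/mol above the minimum at the reactant end of the path, with C5-O8 at 2.40 Å (bond order 0.03), C3-O8 at 1.42 Å (0.91). What to look at next is the top of the profile, where O8 stands between both carbons: at 46% of that stretch the energy is 64.1 kcal/mol, with C5-O8 at 2.00 Å (bond order 0.34), C3-O8 at 1.83 Å (0.43). For this step the calculation gives a 64.1 kcal/mol barrier in electronic energy above the minimum at the reactant end of the path at B3LYP-D3(BJ)/def2-SVP in the gas phase. On the same geometries it gives a 65.4 kcal/mol barrier in electronic energy above the minimum at the reactant end of the path at ωB97M-V/def2-TZVP//B3LYP-D3(BJ)/def2-SVP in the gas phase. On the height of the barrier, the blind forecast of 43.0 kcal/mol for the barrier in electronic energy above the minimum at the reactant end of the path at B3LYP-D3(BJ)/def2-SVP in the gas phase came out 21.1 kcal/mol too low. On the position of the transition state, the blind forecast that the transition state would be late does not hold: judged by how far the bond changes have come, the transition state is central. On the sequence of the two bonds to oxygen, the forecast that C3-O8 would change before C5-O8 along the path has the numbers leaning in its favour: the bond orders put C3-O8 ahead at the transition state, though the lead is not large enough on every measure for a firm call. On the shape of the path, the forecast that the path would run in one stage holds: along the path the bonds change in one stage.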